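`N#CC[C:5]#[N+:2][S-:7].C[C:4](C)=[CH:8]C=O`

Which of the bonds C5-C4, S7-C8, C5-N2 and C4-C8 have to be made, and which have to be broken, in `N#CC[C:5]#[N+:2][S-:7].C[C:4](C)=[CH:8]C=O>>C[C:4]1(C)[C:5](CC#N)=[N:2][S:7][C@H:8]1C=O`?

As drawn, from left to right, this step is a 1,3-dipolar cycloaddition of a nitrile sulfide to an alkene.

What does each molecule bring to the reacting atoms? The nitrile sulfide `N#CC[C:5]#[N+:2][S-:7]` offers a linear run of three atoms: C5, triple-bonded to N2, and S7, singly bonded to N2. As drawn, N2 carries a formal positive charge and S7 a formal negative charge. C5 also bears a methylene group, and that methylene carries a cyano group, which keeps all its bonds in this step.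

The alkene `C[C:4](C)=[CH:8]C=O` offers the double bond C4-C8. C4 carries two methyl groups. C8 carries one hydrogen and a formyl group, whose carbon-oxygen double bond stays as drawn.

Which atoms become joined? Two bonds form. The new bond C5-C4 links the carbon of the nitrile sulfide to the carbon with the two methyl groups. The new bond S7-C8 links the sulfur to the carbon with the formyl group.

What happens to the multiple bonds? No bond breaks outright. C5-N2 drops to a double bond, and C4-C8 drops to a single bond. The nitrogen-sulfur bond is single on both sides as drawn.

What is new in the product `C[C:4]1(C)[C:5](CC#N)=[N:2][S:7][C@H:8]1C=O`? It holds a five-membered ring of C4, C5, N2, S7 and C8, with the formal charges on N2 and S7 gone. C8 is now a stereocentre, and C4 is a ring carbon with its two methyl groups.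

B3LYP-D3(BJ)/def2-SVP, gas phase, for energies, geometries and harmonic frequencies alike; in this class two molecules meet at the saddle point, and both barriers count from the separated molecules.

The energy that vibrations keep at absolute zero, the zero-point energy, differs between starting point and saddle point: that difference is added.

2.6 kcal/mol in electronic energy, 3.9 kcal/mol with zero-point energy: a correction of +1.3 kcal/mol.

In the 491 reactions counted for this class the median correction is +1.0 kcal/mol, four in five from +0.7 kcal/mol to +1.3 kcal/mol.

What to try on a further reaction of the class: add 1.0 kcal/mol, allow a margin of 0.3 kcal/mol; at least four cases in five stayed inside that.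

Here: 3.6 kcal/mol by the sum, 3.9 kcal/mol by the calculation: 0.3 kcal/mol apart, inside the margin.

How often such an estimate holds was counted on some computed cases of the class; for further cases it may hold less often.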